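The question: how do the two ways in which `C=CCN=[N+]=[N-]` can add across `C#Cc1ccoc1` compare at their transition states?

With its atoms labelled the azide reads `C=CC[N:1]=[N+:5]=[N-:4]`. The allyl group sits on N1, N5 is the central nitrogen with the formal positive charge, and N4 is the bare terminal nitrogen with the formal negative charge. With its atoms labelled the alkyne reads `c1cc([C:2]#[CH:3])co1`. The furan ring sits on C2, C3 carries a hydrogen, and the two carbons are joined by the triple bond. Each partner thus has one substituted reacting end and one bare reacting end, so two pairings exist.

The substituted carbon at substituted nitrogen path is drawn as `C=CC[N:1]=[N+:5]=[N-:4].c1cc([C:2]#[CH:3])co1>>C=CC[n:1]1[n:5][n:4][cH:3][c:2]1-c1ccoc1`. Its new bonds are N1-C2 and N4-C3. The allyl group and the furan ring then stand on neighbouring ring atoms of `C=CCn1nncc1-c1ccoc1`. The substituted carbon at terminal nitrogen path is drawn as `C=CC[N:1]=[N+:5]=[N-:4].c1cc([C:2]#[CH:3])co1>>C=CC[n:1]1[n:5][n:4][c:2](-c2ccoc2)[cH:3]1`. Its new bonds are N1-C3 and N4-C2, and the product is `C=CC[n:1]1[cH:3][c:2](-c2ccoc2)[n:4][n:5]1`, where C3 stands between N1 and C2. Both products hold a ring of five atoms, three nitrogens and two carbons. Two bonds form in each path, and the reacting atoms form a ring of five atoms at each transition state.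

The forecaster pictured the azide as able to act both ways. Its filled frontier orbital would lie mainly on N1, and its empty one would lie mainly on N4. The alkyne was thought to have both its filled and its empty orbital largest on C3. One orbital pairing should then join N1 to C3, and the other should join N4 to C3. The forecaster reasoned that neither pairing would clearly dominate for these two partners. The furan ring, seen as a donor, should give a slight nudge towards joining N4 to C3, while the contact between the neighbouring groups in that product should push the other way. Both corrections were expected to be minor, since the forecaster judged both groups to be small. The forecaster judged that the two barriers would come out about the same.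

Here the level is ωB97M-V/def2-TZVP//B3LYP-D3(BJ)/def2-SVP in the gas phase, energies are told in electronic energy and a barrier is measured from the separated molecules, save where something else is named. The blind forecast that the two barriers would come out about the same holds: the barrier in electronic energy above the separated molecules at ωB97M-V/def2-TZVP//B3LYP-D3(BJ)/def2-SVP in the gas phase on the substituted carbon at terminal nitrogen path, 19.2 kcal/mol, and that on the substituted carbon at substituted nitrogen path, 18.9 kcal/mol, are about the same.

What do the two saddle points look like? The bond orders are of Wiberg's kind, in the IAO basis, at B3LYP-D3(BJ)/def2-SVP. Take the pairing of N1 with C2. N1-C2 at the transition state of the substituted carbon at substituted nitrogen path, 2.24 Å, is longer than N4-C3, 2.12 Å. In bond order, N1-C2 has made 20% of its change in bond order at the transition state of the substituted carbon at substituted nitrogen path, and N4-C3 has made 24% of its change in bond order. Read as a pair, at the transition state of the substituted carbon at substituted nitrogen path, N4-C3 and N1-C2 are about equally far along.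

Now the pairing of N1 with C3. N4-C2 at the transition state of the substituted carbon at terminal nitrogen path, 2.25 Å, is longer than N1-C3, 2.16 Å. In bond order, N1-C3 has made 23% of its change in bond order at the transition state of the substituted carbon at terminal nitrogen path, and N4-C2 has made 21% of its change in bond order. Read as a pair, N1-C3 and N4-C2 are about equally far along at the transition state of the substituted carbon at terminal nitrogen path.

As for the place of these saddle points along the way from the separated molecules to the ring, the transition state is early in both paths. For the two ring products, the reaction energy in electronic energy between the separate, relaxed molecules of the two sides at ωB97M-V/def2-TZVP//B3LYP-D3(BJ)/def2-SVP in the gas phase on the substituted carbon at terminal nitrogen path, -75.3 kcal/mol, and that on the substituted carbon at substituted nitrogen path, -75.3 kcal/mol, are about the same.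

Back at the saddle points, the barrier in electronic energy above the separated molecules at ωB97M-V/def2-TZVP//B3LYP-D3(BJ)/def2-SVP in the gas phase of the substituted carbon at substituted nitrogen path and that of the substituted carbon at terminal nitrogen path lie 0.3 kcal/mol apart, which counts as about the same. The verdict on the question is plain: the substituted carbon at substituted nitrogen path and the substituted carbon at terminal nitrogen path lie too close to name a winner. For the level of the geometries, the barrier in electronic energy above the separated molecules at B3LYP-D3(BJ)/def2-SVP in the gas phase on the substituted carbon at terminal nitrogen path, 13.1 kcal/mol, and that on the substituted carbon at substituted nitrogen path, 12.9 kcal/mol, are about the same.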